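Study notes, reactant end of the path: every bond still as drawn on the left. Partner one is the nitrile oxide `[CH:1]#[N+:4][O-:8]`. C1 carries one hydrogen and is triply bonded to N4; N4 is bonded to O8, with the formal positive charge on N4 and the formal negative charge on O8. Partner two is `CC(=O)[C:7]1=[CH:9]C(=O)C=CC1=O`, a six-membered ring with two ring carbonyl groups and two carbon-carbon double bonds. One of these double bonds is C7-C9. C7 carries the exocyclic carbonyl group, which ends in a methyl group, and C9 carries one hydrogen.

The step as drawn: `[CH:1]#[N+:4][O-:8].CC(=O)[C:7]1=[CH:9]C(=O)C=CC1=O>>CC(=O)[C@@:7]12C(=O)C=CC(=O)[C@@H:9]1[O:8][N:4]=[CH:1]2`

The step drawn here, read from left to right, is a 1,3-dipolar cycloaddition of a nitrile oxide to an alkene.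

Reading the drawing: two bonds form, C1-C7 and O8-C9. C7-C9 drops to a single bond, and C1-N4 is drawn triple on the left and double on the right. The formal charges on N4 and O8 are gone on the right. The drawn product has a new five-membered ring, which shares C7 and C9 with the six-membered ring, and both of these atoms are stereocentres there.

Conventions for these notes. The setting, unless another is named: electronic energy, B3LYP-D3(BJ)/def2-SVP, the gas phase, with a barrier measured from the complex of the two partners. Also, the bond orders are of Wiberg's kind, in the IAO basis and the charges are IAO charges.

The atoms to watch are the pairs C1 and C7, O8 and C9. In the calculation, once 1% of the stretch of the path in which the bonds change lies behind, the electronic energy at B3LYP-D3(BJ)/def2-SVP in the gas phase has come to 5.0 kcal/mol above the complex of the two partners; C1-C7 measures 2.65 Å (bond order 0.04), O8-C9 measures 2.50 Å (0.07).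

Where does the transition state lie? The transition state is reached at 37% of the stretch of the path in which the bonds change.

How high is it? For the barrier, the calculation has a 13.1 kcal/mol barrier above the complex of the two partners, in electronic energy at B3LYP-D3(BJ)/def2-SVP in the gas phase. Right beside it stands a 15.3 kcal/mol barrier above the complex of the two partners, in electronic energy at ωB97M-V/def2-TZVP//B3LYP-D3(BJ)/def2-SVP in the gas phase.

The shape there is s-cis: the non-reacting exocyclic carbonyl group on C7 has its oxygen on the same side of its bond to C7 as the double bond C7-C9. The reacting atoms form a ring of five atoms.

How far have the two forming bonds come at the transition state? The two forming bonds have made 30% of their change in bond order at the transition state, on average: by that measure (under 40% early, over 60% late) it is early; where it lies on the way, in per cent of the stretch, is another measure.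

Along the path the bonds change in one stage.

Back to C1-C7 and O8-C9, beyond the transition state. On the computed path, once 98% of the stretch of the path in which the bonds change lies behind, the electronic energy at B3LYP-D3(BJ)/def2-SVP in the gas phase has come to 21.4 kcal/mol below the complex of the two partners; C1-C7 measures 1.55 Å (bond order 0.92), O8-C9 measures 1.57 Å (0.84).

By the calculation, at 98% of that stretch the path is not yet at its end: the energy there lies 5.2 kcal/mol above the minimum at the product end of the path. The step comes out with a -26.6 kcal/mol reaction energy between the minima at the two ends of the path, in electronic energy at B3LYP-D3(BJ)/def2-SVP in the gas phase. With the geometries unchanged, a better level, ωB97M-V/def2-TZVP, gives this step a reaction energy of -35.8 kcal/mol.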